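The bonds to be made and broken, each between labelled atoms, can be read from the reaction as drawn: `O=[C:5]=[CH:4]F.COCC[CH:6]=[O:9]>>COCC[C@H:6]1[C@@H:4](F)[C:5](=O)[O:9]1`. As drawn, from left to right, this step is a [2+2] cycloaddition of a ketene with a carbonyl compound to a beta-lactone. On the left stand two molecules. The ketene is fluoroketene, `O=[C:5]=[CH:4]F`: its central carbon C5 carries the terminal oxygen and is doubly bonded to C4, and C4 bears one fluorine and one hydrogen. The carbonyl partner is the aldehyde `COCC[CH:6]=[O:9]`: its carbon C6 bears one hydrogen, is doubly bonded to O9, and carries a two-carbon chain that ends in a methoxy group. On the right stands one molecule, `COCC[C@H:6]1[C@@H:4](F)[C:5](=O)[O:9]1`. It contains a four-membered ring of three carbons and one oxygen. Two bonds form: C4-C6 joins the fluorine-bearing ketene carbon to the aldehyde carbon, and C5-O9 joins the central ketene carbon to the aldehyde oxygen. No pair of atoms is separated outright. C4-C5 drops to a single bond, and C6-O9 drops to a single bond. In the product C5 is a carbonyl carbon within the ring, bonded to C4 and O9. The fluorine on C4 and the chain on C6 stand on neighbouring ring carbons, and the drawing fixes the configuration at both. The comparison is of electronic energies in the gas phase; by reaction energy is meant the difference between the separate, relaxed molecules of the two sides; only the level of the energy changes: the geometries are those of B3LYP-D3(BJ)/def2-SVP. At B3LYP/def2-SVP this step's reaction energy is -41.8 kcal/mol; at B3LYP-D3(BJ)/def2-SVP it is -46.0 kcal/mol, a shift of -4.2 kcal/mol. For this class (383 counted steps), the shift has its median at -5.6 kcal/mol; -7.2 kcal/mol to -4.3 kcal/mol holds eight of ten; this step, one of those counted, lies over that span. Given a further step of the class, take 5.6 kcal/mol off its reaction energy at B3LYP/def2-SVP to estimate the one at B3LYP-D3(BJ)/def2-SVP, give or take 1.6 kcal/mol (how far the span above reaches from its median); that margin is on the change of level alone. Applied to this step, the rule turns -41.8 kcal/mol into -47.4 kcal/mol (less 5.6 kcal/mol), where B3LYP-D3(BJ)/def2-SVP gives -46.0 kcal/mol; 1.4 kcal/mol apart, inside the margin; a step beyond the span's end nearer the median can still lie inside the margin, which is the span's longer side.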